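Look at the reaction `[H]/[O+]=C(/[C-:6]=[NH2+])[N:5]([CH2-:2])[CH3:9]>>N/[C:6](=C(\O)[N:5]=[CH2:2])[CH3:9]` the way the forecaster did, with nothing but the drawing. The forecaster thought at once of a methyl group handed over inside one molecule. You can read the bare facts off the structures yourself. In the reactant `[H]/[O+]=C(/[C-:6]=[NH2+])[N:5]([CH2-:2])[CH3:9]` the methyl carbon C9 is bonded to N5. In the product `N/[C:6](=C(\O)[N:5]=[CH2:2])[CH3:9]` it is bonded to C6. So C9-N5 breaks and C9-C6 forms, and the reacting atoms make a ring of four atoms at the saddle point.

What did the forecaster make of that ring? The forecaster pictured the methyl carbon bridging its two partners in a small ring, and it reasoned that a displacement so poorly aligned at a saturated carbon should be costly. The forecaster argued that the carbanionic carbon should act as a strong internal nucleophile. It reasoned that the many formal charges of the reactant should put that species high in energy, so that the climb would be eased. Even so, the forecaster expected the bridged arrangement to keep the climb considerable.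

And the geometry? The forecaster reasoned that making and breaking would have to go hand in hand in such a bridge, so the two partial bonds should be close to symmetric. It expected the forming bond to be the somewhat longer of the two, because carbon-carbon bonds were thought to be intrinsically longer and because the nucleophilic carbon was thought to be soft and diffuse. The forecaster concluded that the transition state should be central.

Now to the saddle point of the calculation. It shows 2.42 Å for C9-C6 and 2.06 Å for C9-N5 at the transition state. How far has each bond come? A word on terms: by bond order is meant the Wiberg bond order in the IAO basis, by charge the IAO charge, at B3LYP-D3(BJ)/def2-SVP on the data set's geometries. The calculation gives C9-C6 with a bond order of 0.33 at the transition state and C9-N5 with a bond order of 0.41. On the share of each: C9-C6 has made 30% of its change in bond order, and C9-N5 has made 58% of its change in bond order. Set side by side, at the transition state, C9-C6 is less advanced than C9-N5. So making and breaking go less closely hand in hand than the forecaster expected. As an average, the two forming and breaking bonds have made 44% of their change in bond order on average at the transition state. The neighbouring bond to the methylene carbon also answers, and the calculation gives C2-N5 with a bond order of 1.61.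

How high is the climb? You need a convention for that: what follows is electronic energy at B3LYP-D3/TZVP in the gas phase wherever nothing else is named, with each barrier counted from the reactant as the data set optimised it on its own. The energies are the RGD1 data set's own, at B3LYP-D3/TZVP; the set assigned the saddle point to this reaction with a trained classifier and reports no path followed from it at a DFT level; bond orders and charges are ours, at B3LYP-D3(BJ)/def2-SVP on the data set's geometries. The calculation gives a barrier of 42.6 kcal/mol in electronic energy at B3LYP-D3/TZVP in the gas phase (above the reactant as the data set optimised it on its own). For the two sides it gives a reaction energy of -55.3 kcal/mol in electronic energy at B3LYP-D3/TZVP in the gas phase (between the molecules of the two sides, each as the data set optimised it on its own). For the way back it gives a reverse barrier of 97.9 kcal/mol in electronic energy at B3LYP-D3/TZVP in the gas phase (above the product as the data set optimised it on its own).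

Now take the guesses one at a time. On the height of the climb: the blind forecast of 35.0 kcal/mol for the barrier in electronic energy at B3LYP-D3/TZVP in the gas phase (above the reactant as the data set optimised it on its own) came out 7.6 kcal/mol too low. On the forming bond: the blind forecast of 2.10 Å for C9-C6 at the transition state came out 0.32 Å too short. On the breaking bond: the forecast of 1.95 Å for C9-N5 came out 0.11 Å too short, which counts as a hit. On the place of the saddle point between the two sides: the blind forecast that the transition state would be central holds: this is a central transition state.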